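For the step `Fc1cc(F)cc([C:1]#[N+:5][CH-:2]/[CH:7]=[CH:6]\[CH3:9])c1>>Fc1cc(F)cc(/[CH:1]=[N:5]/[CH:2]=[CH:7]\[CH:6]=[CH2:9])c1`, what barrier does each of two kinds of calculation give, where does this step stand in its class, and what is to be allowed for on a next step of that class?

C1 carries a phenyl ring with fluorine at both meta positions and is joined by a triple bond to N5, which bears the positive formal charge. N5 is joined to C2, a carbon with one hydrogen and the negative formal charge. C2 is joined to C7, C7 is double-bonded to C6, and C6 carries the methyl carbon C9, which holds H9 among its three hydrogens. The step drawn here, read from left to right, is a [1,6] shift of hydrogen from a methyl group, cis to the dipole on the far carbon of the vinyl group, to the nitrile carbon of a C-vinyl nitrile ylide, giving a 2-azatriene. The H9-C9 bond breaks and the H9-C1 bond forms. C9-C6 rises to a double bond, C6-C7 drops to a single bond, C7-C2 rises to a double bond, and C1-N5 drops from a triple to a double bond. The product is `[CH2:9]=[CH:6]/[CH:7]=[CH:2]\[N:5]=[CH:1]\c1cc(F)cc(F)c1`: C1 now bears the former H9, C9 is a methylene end, and no atom carries a formal charge.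

Both barriers are electronic energies in the gas phase, counted from the reactant at its lowest located minimum, on geometries from B3LYP-D3(BJ)/def2-SVP. +2.8 kcal/mol: by so much this step's barrier moves from B3LYP-D3(BJ)/def2-SVP, 11.7 kcal/mol, to ωB97M-V/def2-TZVP, 14.5 kcal/mol. Computed alike, 166 steps of its class show a median move of +2.8 kcal/mol; the middle eight tenths reach from +2.0 kcal/mol to +3.6 kcal/mol: this step lies inside that span. The barrier at ωB97M-V/def2-TZVP of a next step computed alike is estimated by its barrier at B3LYP-D3(BJ)/def2-SVP with the class's median added, give or take 0.8 kcal/mol: among the steps counted the allowance covered eight of ten or more. The bare distance between this step's two barriers is 2.8 kcal/mol; the sum comes to 14.5 kcal/mol with the median, 0.0 kcal/mol away: within the allowance. This step does not belong to the 166 steps counted.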